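The bonds to be made and broken carry their atom labels in the reaction as drawn: `CO[C:1]1=[CH:7][S:3][C:9](C)(C)[CH:4]=[CH:5]1>>CO/[C:1]([CH:7]=[S:3])=[CH:5]/[CH:4]=[C:9](C)C`. As drawn, from left to right, this step is a six-electron ring opening of a 2H-thiopyran, in which the bond from sulfur to the saturated ring carbon breaks, to an open-chain thiocarbonyl compound with a cis middle double bond. S3-C9 is the bond that breaks, and it is the one connection between atoms that is gone from the product side. No pair of atoms that stands unconnected in the reactant is joined in the product, so the new bonds of the product side are double bonds between atoms already joined. The reactant, `CO[C:1]1=[CH:7][S:3][C:9](C)(C)[CH:4]=[CH:5]1`, is a six-membered ring of five carbons and one sulfur, S3. The product, `CO/[C:1]([CH:7]=[S:3])=[CH:5]/[CH:4]=[C:9](C)C`, is an open chain of six heavy atoms running from S3 through C7, C1, C5 and C4 to C9, with three double bonds. S3-C7 rises to a double bond, and S3 stands at one end of the chain, bonded to C7 alone. C5-C1 rises to a double bond. C9-C4 rises to a double bond. C1-C7 drops to a single bond, and C4-C5 drops to a single bond. A methoxy group stands on C1. C9 bears two methyl groups, and in the product it is the other end of the chain. C7, C5 and C4 each bear one hydrogen, and S3 bears no substituent. The level is B3LYP-D3(BJ)/def2-SVP in the gas phase, for geometries and harmonic frequencies too; in this class one molecule becomes another; for both reaction energies the reactant side's energy is taken off the product side's: a difference between the reactant and the product, each at its lowest located minimum; 298.15 K, every species an ideal gas at 1 atm. For this step the calculation gives a reaction energy of 12.4 kcal/mol in electronic energy and of 9.2 kcal/mol in free energy: its correction is -3.2 kcal/mol. Of this correction -0.3 kcal/mol is zero-point energy and thermal enthalpy and -2.9 kcal/mol the entropy term. Over 14,077 computed steps of every class in which one molecule becomes another (up to 26 non-hydrogen atoms), the median of the corrections is 0.0 kcal/mol and four in five fall between -1.7 kcal/mol and +2.8 kcal/mol; for a step whose class is not counted, that gives: the electronic reaction energy as it stands, margin 2.8 kcal/mol. Among 290 counted steps of this class the median correction is -2.8 kcal/mol; -3.5 kcal/mol to -2.0 kcal/mol holds four in five; this step's own correction lies inside that range. The finer rule puts the reaction energy in free energy of a further step of the class at its electronic reaction energy less 2.8 kcal/mol, margin 0.8 kcal/mol (how far that range reaches from its median); what the margin covers is the correction's spread, not the error of a reaction energy. On this step the coarser rule adds nothing: 12.4 kcal/mol against 9.2 kcal/mol computed, 3.2 kcal/mol apart, outside the coarser rule's margin of 2.8 kcal/mol. By the class's median, 12.4 kcal/mol less 2.8 kcal/mol, the estimate for this step is 9.6 kcal/mol: a gap of 0.4 kcal/mol to the computed 9.2 kcal/mol, inside the class's margin of 0.8 kcal/mol; the nearer estimate is the class's. On the same geometries the more reliable ωB97M-V/def2-TZVP gives this step an electronic reaction energy of +20.4 kcal/mol.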